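The reactant `C/[CH:7]=[CH:1]/[CH2:6][CH2:8]/[CH:9]=[CH:4]/c1cccc(F)c1` contains an open chain of six reacting carbons, in the order C7, C1, C6, C8, C9, C4. The ends of that chain carry the substituents: C7 bears a methyl group, and C4 bears a phenyl ring with a fluorine at its meta position. C7 and C1 are joined by a double bond, as are C9 and C4, and both double bonds are drawn trans. C1 and C9 each carry one hydrogen. C6 and C8 are methylene carbons, joined to each other by the single bond in the middle of the chain.

Read as drawn, the change is a shift across this chain: `C/[CH:7]=[CH:1]/[CH2:6][CH2:8]/[CH:9]=[CH:4]/c1cccc(F)c1>>C[C@H:7]([CH:1]=[CH2:6])[C@@H:4](c1cccc(F)c1)[CH:9]=[CH2:8]`. C7-C4 forms between the two ends and C6-C8 breaks in the middle. C1-C6 and C8-C9 each rise to a double bond, while C7-C1 and C9-C4 each drop to a single bond. Both rival paths make and break these same bonds. They go by two names, boat and chair, after the shape of the ring of six reacting atoms at the saddle point: in one those atoms lie roughly as in the boat form of cyclohexane, in the other roughly as in its chair form. The products as drawn differ as well. The boat path leads to `[CH2:6]=[CH:1][C@@H:7](C)[C@H:4]([CH:9]=[CH2:8])c1cccc(F)c1` and the chair path to `[CH2:8]=[CH:9][C@H:4](c1cccc(F)c1)[C@@H:7](C)[CH:1]=[CH2:6]`; these two are stereoisomers that differ in the configuration at C7 and share that at C4.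

The forecaster reasoned that both trans groups would sit equatorially in the chair. It expected that the aryl ring could stay conjugated in that shape. For the boat it expected eclipsing along the forming and breaking bonds. It expected that the two allyl fragments in the boat would stack face to face. The forecaster argued that neither the methyl group nor the aryl ring would selectively favour the boat. The forecaster assumed that the meta fluorine would act on both paths equally. The forecaster expected that the chair path would have the lower barrier and that the boat path would lie above it by a definite gap.

What follows is electronic energy at ωB97M-V/def2-TZVP on geometries from B3LYP-D3(BJ)/def2-SVP in the gas phase, with each barrier counted from the reactant at its lowest located minimum, wherever nothing else is named. The blind forecast that the chair path would have the lower barrier holds: the barrier in electronic energy above the reactant at its lowest located minimum at ωB97M-V/def2-TZVP//B3LYP-D3(BJ)/def2-SVP in the gas phase on the chair path, 39.3 kcal/mol, is lower than that on the boat path, 47.4 kcal/mol. On the size of the separation, the blind forecast of 6.0 kcal/mol for the gap by which the chair path would lie below the other, both barriers taken in electronic energy above the reactant at its lowest located minimum at ωB97M-V/def2-TZVP//B3LYP-D3(BJ)/def2-SVP in the gas phase, came out 2.1 kcal/mol too small. In the calculation, the barrier in electronic energy above the reactant at its lowest located minimum at ωB97M-V/def2-TZVP//B3LYP-D3(BJ)/def2-SVP in the gas phase of the chair path lies 8.1 kcal/mol below that of the boat path, and the chair path is favoured over the boat path, of the paths computed.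

For the transition states themselves, by bond order is meant the Wiberg bond order in the IAO basis, by charge the IAO charge, at B3LYP-D3(BJ)/def2-SVP. On the position along the path, the transition state is central in both paths. Take the new bond and the lost one in turn, starting with the boat structure: C7-C4 has made 36% of its change in bond order at the boat transition state, and C6-C8 has made 73% of its change in bond order. At the boat transition state, C7-C4 is less advanced than C6-C8. The chair structure is the next case, with the same two bonds: C7-C4 has made 45% of its change in bond order at the chair transition state, and C6-C8 has made 65% of its change in bond order.

Now each bond across the two paths. For the forming bond, the share of its change in bond order that C7-C4 has made at the boat transition state, 36%, is smaller than that at the chair transition state, 45%. For the breaking bond, the share of its change in bond order that C6-C8 has made at the chair transition state, 65%, is smaller than that at the boat transition state, 73%. The four carbons at the ends of these two bonds are the places to look for charge. The two paths are about the same in the charge on C7, the charge on C6, the charge on C8 and the charge on C4, all at the transition state. The two products can be set side by side as well: the reaction energy in electronic energy between the reactant and the product, each at its lowest located minimum at ωB97M-V/def2-TZVP//B3LYP-D3(BJ)/def2-SVP in the gas phase on the boat path, 5.3 kcal/mol, and that on the chair path, 5.1 kcal/mol, are about the same. A second pair of barriers lets the reader judge how far the gap hangs on the method: the barrier in electronic energy above the reactant at its lowest located minimum at B3LYP-D3(BJ)/def2-SVP in the gas phase on the chair path, 33.8 kcal/mol, is lower than that on the boat path, 39.5 kcal/mol.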